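The bonds to be made in `C[C:8](Cl)=[C:6]=O.CC(C(C)C)=[C:2]=[O:1]>>C/C(C(C)C)=[C:2]1/[C@@:8](C)(Cl)[C:6](=O)[O:1]1` are C8-C2 and C6-O1, and the bonds to be reduced in order are C8-C6 and C2-O1. The step drawn here, read from left to right, is a [2+2] cycloaddition of two ketenes to a 4-alkylidene beta-lactone (the diketene type). In the chlorinated ketene, C8 bears a methyl group and a chlorine atom and is doubly bonded to C6, and C6 is doubly bonded in turn to an oxygen atom that carries no label. In the isopropyl ketene, C2 is doubly bonded to O1 on one side and, on the other, to an unlabelled carbon that bears a methyl group and an isopropyl group. The chlorinated ketene reacts through C8 and C6, and the isopropyl ketene through C2 and O1. C8-C2 forms between the substituted end of the chlorinated ketene and the central carbon of the isopropyl ketene. C6-O1 forms between the central carbon of the chlorinated ketene and the oxygen of the isopropyl ketene. C8-C6 drops to a single bond, and C2-O1 drops to a single bond. The double bond from C6 to its unlabelled oxygen stays, as does the double bond from C2 to the carbon bearing the methyl and isopropyl groups. The product holds a new four-membered ring of C2, C8, C6 and O1, in which C6 is the carbonyl carbon and O1 the ring oxygen. C8 now bears the methyl group, the chlorine atom, C2 and C6, and is drawn as a defined stereocentre; C2 now bears O1, C8 and the exocyclic double bond, which is drawn with a defined geometry. Electronic energies in the gas phase, barriers from the separated molecules; both levels on geometries from B3LYP-D3(BJ)/def2-SVP. Between M06-2X/def2-TZVP and ωB97M-V/def2-TZVP this step's barrier moves by -2.1 kcal/mol: from 23.7 kcal/mol to 21.6 kcal/mol. Over 266 steps of the class, computed alike, that change has a median of -0.9 kcal/mol; its middle eight tenths run from -1.8 kcal/mol to -0.3 kcal/mol: this step lies under the lower end of that span. For a next step of this class computed alike: add the class's median to the barrier at M06-2X/def2-TZVP and allow for 0.9 kcal/mol: so near the sum came to the barrier at ωB97M-V/def2-TZVP in eight of ten or more of these steps. For this step the sum is 22.8 kcal/mol and the barrier at ωB97M-V/def2-TZVP 21.6 kcal/mol: 1.2 kcal/mol apart, outside the allowance.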